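Two molecules stand at the start. The diazo compound `CC(=O)[C:6](C)=[N+:4]=[N-:2]` carries a methyl group and an acetyl group on C6, the carbon end of the chain C6, N4, N2, and N2 is the terminal nitrogen. The alkyne `COC(=O)C[C:8]#[C:9]C` has its triple bond between C8 and C9. A methyl group stands on C9, and C8 bears a methylene group that leads on to the ester group. Each end of the triple bond holds one carbon substituent, and the ester group stands one carbon away from C8.

Which bonds can form? C6 and N2 must each find an alkyne carbon, and there are two ways to assign them. On path 2, C6-C8 and N2-C9 form: `CC(=O)[C:6](C)=[N+:4]=[N-:2].COC(=O)C[C:8]#[C:9]C>>COC(=O)C[C:8]1=[C:9](C)[N:2]=[N:4][C@:6]1(C)C(C)=O`. On path 1, C6-C9 and N2-C8 form: `CC(=O)[C:6](C)=[N+:4]=[N-:2].COC(=O)C[C:8]#[C:9]C>>COC(=O)C[C:8]1=[C:9](C)[C@@:6](C)(C(C)=O)[N:4]=[N:2]1`. Either way two bonds form, a ring of five atoms closes, C6-N4 drops to a single bond and C8-C9 drops from a triple to a double bond. The two rings carry the same atoms in a different arrangement. On path 2 the ring neighbour of C6 is C8 with its methylene and ester arm, and on path 1 it is C9 with its methyl group.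

What would one expect of this choice? The forecaster reasoned that the ester group would pull weakly on C8 through the methylene. It thought that this pull alone would send C6 toward C8 along path 2, which is probably mistaken, as such a pull tends to make the far carbon, C9, the more electrophilic one. The forecaster judged that this bias would be weak, with a saturated carbon between the ester group and the triple bond. The forecaster argued that the methylene and ester arm next to C6 would cost more than a methyl group there. It reasoned that N2 would tolerate the larger substituent on C8. The forecaster expected that this cost would outweigh the weak bias and that path 1 would have the lower barrier.

Here the level is ωB97M-V/def2-TZVP//B3LYP-D3(BJ)/def2-SVP in the gas phase, energies are told in electronic energy and a barrier is measured from the separated molecules, save where something else is named. On the two barriers, the blind forecast that path 1 would have the lower barrier does not hold: the barrier in electronic energy above the separated molecules at ωB97M-V/def2-TZVP//B3LYP-D3(BJ)/def2-SVP in the gas phase on path 1, 15.6 kcal/mol, and that on path 2, 15.7 kcal/mol, are about the same.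

How far apart do the two paths lie? The barrier in electronic energy above the separated molecules at ωB97M-V/def2-TZVP//B3LYP-D3(BJ)/def2-SVP in the gas phase of path 2 and that of path 1 lie 0.1 kcal/mol apart, which counts as about the same. Path 1 and path 2 lie too close to name a winner.

What do the two transition states look like? In the calculation the reacting atoms of each form a ring of five atoms. Each is s-trans: the non-reacting carbonyl group on C6 has its oxygen on the side of its bond to C6 away from the double bond C6-N4.

Then comes the question of progress. By bond order is meant the Wiberg bond order in the IAO basis, by charge the IAO charge, at B3LYP-D3(BJ)/def2-SVP. The transition state is early in both paths. Set side by side, the two paths are about the same in the mean share of their change in bond order that the two forming bonds have made, the charge on C6, the charge on N2 and the synchronicity, all at the transition state.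

What of the alkyne carbons themselves? On path 1, C9 takes the bond to C6 and C8 the bond to N2, and on path 2 the partners are exchanged. Path 1 has a charge of -0.05 e on C9 at the transition state of path 1 and a charge of -0.07 e on C8. Path 2 shows a charge of -0.08 e on C8 at the transition state of path 2 and a charge of -0.04 e on C9.

How do the two ring products compare in energy? The reaction energy in electronic energy between the separate, relaxed molecules of the two sides at ωB97M-V/def2-TZVP//B3LYP-D3(BJ)/def2-SVP in the gas phase on path 1, -53.2 kcal/mol, and that on path 2, -53.5 kcal/mol, are about the same.

What of the barriers at the level that gave the geometries? The barrier in electronic energy above the separated molecules at B3LYP-D3(BJ)/def2-SVP in the gas phase on path 1, 11.0 kcal/mol, and that on path 2, 11.1 kcal/mol, are about the same.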